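Which new carbon-carbon bond is the shorter one at the transition state, and what is the barrier? Drawn reaction: `COc1c(cc(c(c1)C1CCN(N=1)C(=O)C1CC1)NC(=O)c1ccc(-[c:7]2[n:1][n:6][c:4]([n:8][n:11]2)C)cc1)OC.[C@H]12CC[C@@H]([CH:3]=[CH:9]2)C1>>c1c(ccc(C(=O)Nc2cc(OC)c(OC)cc2C2=NN(CC2)C(C2CC2)=O)c1)[C@:7]12[N:1]=[N:6][C@:4]([N:8]=[N:11]2)(C)[C@@H:3]2[C@H:9]1[C@H]1CC[C@@H]2C1`. As drawn, the step is a cycloaddition of an alkene to a tetrazine, as far as the bicycle that still holds nitrogen.

Reading the labels, for later me. The substrate has a six-membered ring with four nitrogens. Its atoms run C7, N11, N8, C4, N6, N1 and back to C7. C7 carries the benzene ring with the amide group; C4 carries a methyl group. In the norbornene, the reacting carbons are C9 and C3, joined by the double bond, each with one hydrogen and each bonded to a bridgehead carbon.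

What has to change? C7-C9 and C4-C3 form. C9-C3 drops to a single bond. C7-N11, C7-N1, N8-C4 and C4-N6 drop to single bonds, while N11-N8 and N6-N1 rise to double bonds. In the product, C7 is bonded to N11, N1, C9 and the benzene ring; C4 is bonded to N8, N6, C3 and the methyl group. A neural network potential named OrbMol v2 yielded the geometries and energies. The potential imitates ωB97M-V/def2-TZVPD. A small network taught on like steps at the potential's target DFT level corrected geometries and energies alike.

The two ring carbons carry different groups. Do the new bonds match in length at the transition state, then? C4-C3 at the saddle, 2.16 Å, is shorter than C7-C9, 2.20 Å. For comparison, the computation finds a C7-C9 length of 1.56 Å at the product end of the path and C4-C3 measuring 1.55 Å at the path's end.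

Note on the bonding numbers: charges and Wiberg bond orders were taken from GFN2-xTB. How far have the new contacts come at the transition state? The structure there shows a bond order of 0.26 for C7-C9 at the saddle point and a bond order of 0.29 for C4-C3. On the alkene side there is a bond order of 1.52 for C9-C3. Around C7 there are a bond order of 1.26 for C7-N11 and a bond order of 1.21 for C7-N1. Around C4 there are a bond order of 1.26 for N8-C4 and a bond order of 1.22 for C4-N6. The nitrogen pairs show a bond order of 1.51 for N11-N8 and a bond order of 1.56 for N6-N1.

Which partner gives electrons? The norbornene has given up electron density at the saddle point, and the substrate has taken up electron density at the saddle point.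

Now the energies. For these notes, gas-phase electronic energy is meant, measured from the complex of both partners. How high is the climb? It comes out as a barrier of 14.8 kcal/mol. And where does the step finish? The computation shows a -22.2 kcal/mol reaction energy, between the minima at either end. One conformer and arrangement of the partners was followed, and a lower one may exist.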